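Shown `CO[B:1](OC)[CH2:9]/[CH:6]=[CH:8]/Cl.FC(F)C[CH:4]=[O:7]>>CO[B:1](OC)[O:7][C@H:4](CC(F)F)[C@@H:8](Cl)[CH:6]=[CH2:9]`, the forecaster pictured O7 binding boron and C8 attacking C4 inside a closed ring of six atoms. As drawn, from left to right, this step is an allylboration of an aldehyde. Partner A is `CO[B:1]([CH2:9]/[CH:6]=[CH:8]/Cl)OC`, which bears B1, C6, C8 and C9, and partner B is `[O:7]=[CH:4]CC(F)F`, which bears C4 and O7.

What can be read off without any calculation? On boron in partner A sit two methoxy groups and C9, C8 bears the chlorine, and C4 of partner B bears a difluoroethyl chain. C8-C4 forms and B1-O7 forms, C9-B1 breaks, C6-C9 rises to a double bond, and C8-C6 and O7-C4 each drop to a single bond. Two questions stay open once the structures are read: how high the climb is, and what the top of it looks like.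

What should make the step easy or hard? The forecaster reasoned that two methoxy groups would leave boron fairly Lewis acidic. It reasoned that O7 would coordinate strongly at an early stage and that this contact would activate the carbonyl. The fluorines of the chain should pull electron density and make C4 a better electrophile. The chlorine should work against this by weakening the nucleophilicity of C8, and the new chlorine-bearing stereocentre might add a small cost of its own. The forecaster judged that the step would be reasonably easy.

And the shape at the top? The forecaster assumed that the boron-oxygen interaction would be well developed before much carbon-carbon bonding. It inferred that C8-C4 would still be long at that point and that C9-B1 would be stretched only modestly from its normal value. The forecaster concluded that the geometry would resemble the reactant complex and that the transition state would be early.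

Each of these claims now needs its number, and any height needs stated terms. Energies are given in electronic energy at B3LYP-D3(BJ)/def2-TZVP//B3LYP-D3(BJ)/def2-SVP in the gas phase, unless something else is named, and a barrier is counted from the complex of the two partners. How much does the climb depend on the method chosen? The barrier in electronic energy above the complex of the two partners in the gas phase, always with the saddle point and the minima on both sides as optimised at B3LYP-D3(BJ)/def2-SVP, comes to 9.6 kcal/mol at B3LYP-D3(BJ)/def2-SVP, 8.4 kcal/mol at PBE0-D3(BJ)/def2-TZVP, 14.9 kcal/mol at ωB97X-D/6-311+G(d,p), 12.3 kcal/mol at ωB97X-D/def2-SVP and 12.5 kcal/mol at B3LYP-D3(BJ)/def2-TZVP. The blind forecast of 11.5 kcal/mol for the barrier in electronic energy above the complex of the two partners at B3LYP-D3(BJ)/def2-TZVP//B3LYP-D3(BJ)/def2-SVP in the gas phase came out 1.0 kcal/mol too low, which counts as a hit. And how far does the whole step fall? The calculation sets beside that climb a reaction energy in electronic energy between the minima at the two ends of the path at B3LYP-D3(BJ)/def2-TZVP//B3LYP-D3(BJ)/def2-SVP in the gas phase that comes to -35.8 kcal/mol.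

Now the distances, one bond at a time. For the new carbon-carbon bond the optimised structures give a C8-C4 distance of 1.54 Å at the product end of the path and a C8-C4 distance of 2.29 Å at the transition state. The forecast of 2.28 Å for C8-C4 came out 0.01 Å too short, which counts as a hit. For the bond that has to break, the geometry shows a C9-B1 distance of 1.59 Å at the reactant end of the path and a C9-B1 distance of 1.73 Å at the transition state. The forecast of 1.71 Å for C9-B1 came out 0.02 Å too short, which counts as a hit. What of the contact between oxygen and boron? Here the path has a B1-O7 distance of 1.59 Å and a B1-O7 distance of 1.37 Å at the product end of the path.

Distances alone give no scale for progress, and a second measure is needed. By bond order is meant the Wiberg bond order in the IAO basis, by charge the IAO charge, at B3LYP-D3(BJ)/def2-SVP. Which pair of frontier orbitals stands closer? The gap from the HOMO of partner A to the LUMO of partner B at B3LYP-D3(BJ)/def2-SVP, 5.0 eV, is smaller than the gap from the HOMO of partner B to the LUMO of partner A at B3LYP-D3(BJ)/def2-SVP, 7.9 eV. Which way does charge pass between the partners? Partner A has taken up 0.07 e of charge at the transition state, and partner B has given up 0.07 e of charge at the transition state.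

How far has each bond come? The bond order of C8-C4 at the transition state, 0.28, is smaller than that of B1-O7, 0.64. And the bonds that shift in order? The calculation has a bond order of 1.20 for C6-C9 at the transition state, a bond order of 1.55 for C8-C6 and a bond order of 1.45 for O7-C4. Turning from bond orders to the share of each change, C8-C4 has covered 28% of the way to its product bond order, while B1-O7 has covered 58% of the way to its product bond order. C9-B1 has covered 27% of the way to its product bond order. Can any sequence be stated with confidence? Along the path B1-O7 changes before C9-B1. Does the path break into parts? Along the path the bonds change in one stage. What remains is the mean over the bonds that form and break. On average the three forming and breaking bonds stand at 38% of their change in bond order at the transition state. The blind forecast that the transition state would be early holds: the transition state is early.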